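Start with the groups around the reacting atoms, as drawn: `CN(C)[C@H]1[C@H](C#N)[C@@H:8]2[CH:3]=[CH:9][C@H:6]1[C:7](=O)[O:5]2>>O=[C:7]=[O:5].CN(C)[C@H]1[C@H](C#N)[CH:8]=[CH:3][CH:9]=[CH:6]1`. The step drawn here, read from left to right, is a retro-Diels-Alder loss of carbon dioxide from the bicyclic adduct of a 2-pyrone and an alkene. The reactant is bicyclic, a six-membered carbocycle spanned by a lactone bridge. C6 and C8 are the bridgeheads, each with one hydrogen. C6 carries the carbonyl carbon C7 and stands next to the ring carbon with the dimethylamino group. C8 carries the ring oxygen O5 and stands next to the ring carbon with the cyano group. Those two substituted carbons are bonded to each other and make up the saturated bridge, and the third bridge is the alkene C3-C9. Two bonds break: C6-C7 and C8-O5. C7 and O5 leave with the carbonyl oxygen as carbon dioxide, in which O5-C7 rises to a double bond. The remaining carbocycle is a cyclohexadiene: C9-C3 drops to a single bond, C6-C9 and C3-C8 each rise to a double bond, and C6 and C8 are now alkene carbons bearing one hydrogen each. The two barriers told here count from the reactant at its lowest located minimum; in this class one molecule passes through the saddle point; all at B3LYP-D3(BJ)/def2-SVP in the gas phase, the geometries and harmonic frequencies too. No vibration is ever at rest; what all of them keep at absolute zero is the zero-point energy, and its change enters the barrier. A correction of -2.5 kcal/mol leads from this step's barrier of 33.8 kcal/mol in electronic energy to 31.3 kcal/mol with zero-point energy. The median of the corrections over 413 counted steps of this class is -2.6 kcal/mol; between -2.7 kcal/mol and -2.4 kcal/mol lie four of five; the step told here lies inside that range. The electronic barrier of a further step, lowered by 2.6 kcal/mol, estimates the barrier with zero-point energy; the margin, 0.2 kcal/mol, was enough for at least four in five counted steps. Here: 33.8 kcal/mol less 2.6 kcal/mol leaves 31.2 kcal/mol, against 31.3 kcal/mol computed: 0.1 kcal/mol apart, inside the margin. On the same geometries the more reliable ωB97M-V/def2-TZVP gives this step an electronic barrier of 41.0 kcal/mol.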